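Let us take this case one drawing at a time, and you read along with me. The first structure is `[H]/N=C/C(C)C(C)(O)O`, and with labels on the atoms that matter it is `[H]/[N:7]=[CH:8]/[CH:6](C)[C:2](C)(O)[OH:9]`. What do you see in it? An open chain, and nowhere a ring. At one side sits an imine: N7 carries a hydrogen and is doubly bonded to C8. C8 carries a hydrogen of its own and is singly bonded to C6, and C6 carries a methyl group. The next carbon is C2, and it has four neighbours: C6, a methyl group and two hydroxyl groups. One of those hydroxyl groups is labelled, oxygen O9 with hydrogen H9. That is simply the molecule as drawn.

An atom keeps its label through the whole chain. Among like atoms of a molecule, which one carries a label on is our convention, no finding. From the first structure to the last, by the labels: N7-H9 and O9-C8 are there at the end and were not at the start; O9-H9 was there at the start and is not at the end; C2-C6 breaks and forms again on the way.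

Which molecules stand between the two ends? How high does each saddle point lie? Keep those questions open, and take the steps one by one.

Now the first step. In step 1 N7-H9 forms and O9-H9 and C2-C6 break. Where do these atoms sit? Trace them in the drawing: H9 on O9, O9 on C2, C2 on C6, C6 on C8, C8 on N7. At the saddle point the reacting atoms form a ring of six atoms.

What molecules does that give? Two of them: `CC(=O)O` and `C/C=C/N`. With labels they are `C[C:2](O)=[O:9]` and `C/[CH:6]=[CH:8]/[NH2:7]`. Read off what is different. In the product C2 and C6 are no longer bonded, and that is where the chain has come apart into two. C2 has its methyl group, one hydroxyl group and O9, which now bears no hydrogen. C2-O9 rises to a double bond, and you have acetic acid. In the second molecule C8-C6 rises to a double bond and N7-C8 drops to a single bond. N7 has two hydrogens there, one of them the former H9: an amino group on a carbon-carbon double bond.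

Before any energy, you need the conventions.

All energies here are electronic energies, without zero-point or thermal corrections, at B3LYP-D3/TZVP in the gas phase; a barrier counts from the side before its step, each molecule optimised on its own. Bond orders and charges are ours, at B3LYP-D3(BJ)/def2-SVP on the RGD1 data set's geometries; the energies, at B3LYP-D3/TZVP, are the set's own; it tied each saddle point to its reaction by a trained classifier and reports no path followed from any of them at a DFT level.

And one word on terms: by bond order is meant the Wiberg bond order in the IAO basis, by charge the IAO charge, at B3LYP-D3(BJ)/def2-SVP on the data set's geometries.

How do the three bonds that form or break stand at the saddle point? The optimised structure has lengths of 1.11 Å for N7-H9 and 1.46 Å for O9-H9 and 1.85 Å for C2-C6 at the saddle point of step 1. The bond orders that belong to them are an N7-H9 bond order of 0.65, an O9-H9 bond order of 0.24 and a C2-C6 bond order of 0.59. For the remaining three bonds of the ring the calculation finds a C2-O9 bond order of 1.32, a C8-C6 bond order of 1.25 and an N7-C8 bond order of 1.56.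

How high is this saddle point? The climb comes out as a barrier of 20.3 kcal/mol for step 1. Between the two sides stands a reaction energy of 1.2 kcal/mol for step 1.

You now stand at the two molecules, and there are two directions to look. From the products of step 1 the way back is lower than the way on: 19.0 kcal/mol back over step 1's saddle point, 34.6 kcal/mol on over step 2's.

Now the second step, which takes the two molecules as its reactants. In step 2 C2-C6 and O9-C8 form. Which atoms take part? C2 and O9 are the two atoms of the acid's carbon-oxygen double bond, C6 and C8 the two carbons of its partner's double bond. At the saddle point the reacting atoms form a ring of four atoms.

The product is one molecule, `C[C@H]1[C@H](N)O[C@@]1(C)O`, with labels `C[C@@:2]1(O)[O:9][C@@H:8]([NH2:7])[C@@H:6]1C`. A ring has closed, and it has four members: O9, C2, C6 and C8. C2 carries a methyl group and a hydroxyl group, C6 a methyl group, C8 a hydrogen and the amino group of N7. C8-C6 drops to a single bond, and C2-O9 drops to a single bond. Three ring carbons are drawn as stereocentres: C2, C6 and C8.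

How do the two new bonds stand at the saddle point? Its geometry shows lengths of 1.73 Å for C2-C6 and 2.32 Å for O9-C8 at the saddle point of step 2. With them come a C2-C6 bond order of 0.67 and an O9-C8 bond order of 0.17. For the remaining two bonds of the ring the computed values are a C8-C6 bond order of 1.12 and a C2-O9 bond order of 1.24.

How high is this one? You find a barrier of 34.6 kcal/mol for step 2. Between its two sides stands a reaction energy of 3.2 kcal/mol for step 2. Looking the other way, from the ring, there is a reverse barrier of 31.4 kcal/mol for step 2.

You have reached the last structure, and now the steps may be laid end to end.

The numbers do not say that a molecule would take this road: the data set holds each step as an entry of its own, and the joining is ours: one entry's product side is the next entry's reactant side, and its energies in the two entries agree within 0.05 kcal/mol.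

How is a height built? The products of step 1 lie 1.2 kcal/mol above the starting molecule; step 2's barrier is 34.6 kcal/mol; so its saddle point lies 35.8 kcal/mol above the starting molecule. And where is the top? The highest point of this chain is the saddle point of step 2, 35.8 kcal/mol above the starting molecule. There are two ways to size up such a profile. The largest barrier is step 2's, 34.6 kcal/mol; the largest rise, 35.8 kcal/mol, runs from the starting molecule to step 2's saddle point; both end at that saddle point: judged by electronic energy, no step of this chain is called the slowest. And the last structure against the first? This chain ends 4.4 kcal/mol above the starting molecule.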